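`CCC(=O)[C:7]1=[C:9](OC)[CH2:1][O:4][C:8](=O)[CH2:2]1`

C7 carries a propanoyl group and C9 a methoxy group, and those two carbons share the ring double bond. C1 is a methylene sitting between C9 and the ring oxygen O4. C2 is a methylene sitting between C7 and the carbonyl carbon C8. Going round the ring gives C7, C9, C1, O4, C8, C2, so the ring has six atoms. The reaction as drawn: `CCC(=O)[C:7]1=[C:9](OC)[CH2:1][O:4][C:8](=O)[CH2:2]1>>CCC(=O)[C:7]([C:9](OC)=[CH2:1])=[CH2:2].O=[C:8]=[O:4]`. The step drawn here, read from left to right, is a retro-hetero-Diels-Alder loss of carbon dioxide from a 3,6-dihydro-2-pyranone to a diene.

Reading the drawing: two bonds break, C2-C8 and C1-O4. C2-C7, C9-C1 and O4-C8 each rise to a double bond, and C7-C9 drops to a single bond. C8 already carries its carbonyl oxygen, and O4 becomes the second oxygen of carbon dioxide. Left behind is a chain of four carbons, C2, C7, C9, C1, with the propanoyl group still on C7, the methoxy group still on C9, and a methylene end at each terminus.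

The forecaster reasoned that the two breaking bonds would be unequal. It argued, mistakenly, that the lone pair of the methoxy group on C9 would stabilise positive character at C1 as O4 departed: C9 is the middle carbon of the allyl unit, so that charge can spread to C7 but not into the methoxy group. The forecaster also reasoned that C2 could bear negative charge as C2-C8 lengthened. It thought a bond to a carboxyl carbon would still break less readily than the carbon-oxygen bond of the ester. The forecaster expected C1-O4 to stretch ahead of C2-C8, with charge separation building before the carbon-carbon bond let go. It expected one continuous stage through a single transition state, with no intermediate. The forecaster judged that the transition state would be central. It reasoned that stable carbon dioxide and the conjugated diene would draw the transition state toward the reactant end, and that the stretching carbon-oxygen bond would draw it back. The forecaster thought the closed-shell ring would still need activation to come apart, and it guessed a figure for the barrier from that.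

Now the path. Energies are given in electronic energy at B3LYP-D3(BJ)/def2-SVP in the gas phase, unless something else is named, and a barrier is counted from the minimum at the reactant end of the path. Bond orders are Wiberg bond orders in the IAO basis. The things to watch are the lengths and bond orders of C2-C8 and C1-O4, with the energy beside them. 3% into the stretch of the path in which the bonds change, the electronic energy at B3LYP-D3(BJ)/def2-SVP in the gas phase stands at 14.9 kcal/mol above the minimum at the reactant end of the path; C2-C8 is 1.52 Å long (bond order 0.95), C1-O4 is 1.62 Å long (0.86).

Next question: where on the path does the transition state lie? The transition state comes at 52% of the stretch of the path in which the bonds change. As for its position, the blind forecast that the transition state would be central holds: judged by how far the bond changes have come, the transition state is central.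

How high is that saddle point? The climb comes out as a 45.7 kcal/mol barrier in electronic energy above the minimum at the reactant end of the path at B3LYP-D3(BJ)/def2-SVP in the gas phase. Beside it stands a 52.2 kcal/mol barrier in electronic energy above the minimum at the reactant end of the path at ωB97M-V/def2-TZVP//B3LYP-D3(BJ)/def2-SVP in the gas phase. On the height, the blind forecast of 42.0 kcal/mol for the barrier in electronic energy above the minimum at the reactant end of the path at B3LYP-D3(BJ)/def2-SVP in the gas phase was 3.7 kcal/mol too low.

Do the two breaking bonds change together or one after the other? C1-O4 is half changed at 41% of the stretch of the path in which the bonds change, and C2-C8 is half changed at 61% of that stretch. At the transition state, C2-C8 is less advanced than C1-O4. The blind forecast that C1-O4 would change before C2-C8 along the path holds: along the path C1-O4 changes before C2-C8. The forecast that the path would run in one stage holds: along the path the bonds change in one stage.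

One more look at the same two bonds and the energy, now close to where the stretch closes. 99% into the stretch of the path in which the bonds change, the electronic energy at B3LYP-D3(BJ)/def2-SVP in the gas phase stands at 21.1 kcal/mol above the minimum at the reactant end of the path; C2-C8 is 2.33 Å long (bond order 0.08), C1-O4 is 2.49 Å long (0.02).

The point at 99% of that stretch is not the path's end: its energy stands 24.3 kcal/mol above the minimum at the product end of the path. The step comes out with a -3.2 kcal/mol reaction energy in electronic energy between the minima at the two ends of the path at B3LYP-D3(BJ)/def2-SVP in the gas phase.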